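The bonds at issue stand in the reaction as drawn, `CO[c:4]1o[cH:3][cH:8][cH:6]1.FC(F)C[CH:1]=[O:7]>>CO[C@:4]12O[C@H:3]([CH:8]=[CH:6]1)[O:7][C@H:1]2CC(F)F`: C4-C1 and C3-O7 form. In the same step, C4-C6 and C8-C3 each drop to a single bond, C6-C8 rises to a double bond, and C1-O7 drops to a single bond. As drawn, from left to right, this step is a hetero-Diels-Alder reaction of a diene with a heterodienophile. In the drawing, `CO[c:4]1[cH:6][cH:8][cH:3]o1` carries its methoxy group on C4 and has the ring oxygen between C4 and C3, while `[O:7]=[CH:1]CC(F)F` carries a difluoroethyl chain on the carbonyl carbon C1. The new bonds link C4 to C1 and C3 to O7, so a six-membered ring closes through C4, C1, O7, C3, C8 and C6, and the original ring oxygen remains as a bridge between C4 and C3 in `CO[C@]12C=C[C@H](O[C@H]1CC(F)F)O2`. The transition state is exo, with the reacting atoms in a ring of six. How high does the saddle point between these structures stand? What becomes of that height when the level of theory is exchanged on the same geometries, and when a continuum solvent enters? Where does the step end in energy?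

A barrier needs a convention before it becomes a number. For everything that comes, energies are given in electronic energy at ωB97M-V/def2-TZVP//B3LYP-D3(BJ)/def2-SVP in the gas phase and a barrier is counted from the separated molecules, unless something else is named. On that footing, the step has a barrier that comes to 24.6 kcal/mol above the separated molecules, in electronic energy at ωB97M-V/def2-TZVP//B3LYP-D3(BJ)/def2-SVP in the gas phase. That is one correct figure for this saddle point, and the same structure carries others. With the geometries held, the barrier in electronic energy above the separated molecules in the gas phase, always with the saddle point and the minima on both sides as optimised at B3LYP-D3(BJ)/def2-SVP, comes to 21.3 kcal/mol at B3LYP-D3(BJ)/def2-SVP, 27.9 kcal/mol at B3LYP/6-31G(d), 18.5 kcal/mol at PBE0-D3(BJ)/def2-SVP, 23.6 kcal/mol at ωB97X-D/def2-SVP and 24.6 kcal/mol at ωB97M-V/def2-TZVP. Each of these levels can also be set against the level of the geometry itself. Taking them one at a time, in electronic energy in the gas phase, the change from B3LYP-D3(BJ)/def2-SVP to B3LYP/6-31G(d)//B3LYP-D3(BJ)/def2-SVP raises the barrier, counted from the separated molecules, by 6.6 kcal/mol. Next, in electronic energy in the gas phase, the change from B3LYP-D3(BJ)/def2-SVP to PBE0-D3(BJ)/def2-SVP//B3LYP-D3(BJ)/def2-SVP lowers the barrier, counted from the separated molecules, by 2.8 kcal/mol. Finally among the levels, in electronic energy in the gas phase, the change from B3LYP-D3(BJ)/def2-SVP to ωB97X-D/def2-SVP//B3LYP-D3(BJ)/def2-SVP raises the barrier, counted from the separated molecules, by 2.3 kcal/mol.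

Continuum solvents come last, each under two models. With one solvent, at B3LYP-D3(BJ)/def2-SVP, in electronic energy, a conductor-like polarizable continuum model of toluene in place of the gas phase raises the barrier, counted from the separated molecules, by 1.1 kcal/mol, and at B3LYP-D3(BJ)/def2-SVP, in electronic energy, the SMD (solvation model based on density) continuum model of toluene in place of the gas phase raises the barrier, counted from the separated molecules, by 1.2 kcal/mol. With the other solvent, at B3LYP-D3(BJ)/def2-SVP, in electronic energy, a conductor-like polarizable continuum model of acetonitrile in place of the gas phase raises the barrier, counted from the separated molecules, by 2.0 kcal/mol, and at B3LYP-D3(BJ)/def2-SVP, in electronic energy, the SMD (solvation model based on density) continuum model of acetonitrile in place of the gas phase raises the barrier, counted from the separated molecules, by 2.2 kcal/mol.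

The remaining question is where the step leads, and its end point is the bridged adduct. The reaction has a 9.1 kcal/mol reaction energy between the minima at the two ends of the path, in electronic energy at B3LYP-D3(BJ)/def2-SVP in the gas phase. The path has a 2.3 kcal/mol reaction energy between the minima at the two ends of the path, in electronic energy at ωB97M-V/def2-TZVP//B3LYP-D3(BJ)/def2-SVP in the gas phase.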